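`COC(=O)C[N+:3](=[CH2:6])[O-:4].FC(F)(F)[C:8]#[C:9]C(F)(F)F`

I start with what hangs on the atoms that have to react. On the nitrone, C6 is a bare methylene end, two hydrogens and nothing else, double-bonded to N3. N3 carries the formal plus charge and O4, bound to it by a single bond, the formal minus charge. N3 also holds a third group: a methylene leading to a methyl ester, which puts the ester group one carbon away from the nitrogen. The other partner is an alkyne with no hydrogen on it. C8 and C9 are joined by a triple bond, and each of them carries one trifluoromethyl group. The two ends of that alkyne are alike as drawn, and the labels are what tell them apart.

Here is the step as drawn: `COC(=O)C[N+:3](=[CH2:6])[O-:4].FC(F)(F)[C:8]#[C:9]C(F)(F)F>>COC(=O)C[N:3]1[CH2:6][C:8](C(F)(F)F)=[C:9](C(F)(F)F)[O:4]1`.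

The step drawn here, read from left to right, is a 1,3-dipolar cycloaddition of a nitrone to an alkyne.

Now read across the arrow. C6-C8 is a new bond, and O4-C9 is a new bond. C6-N3 drops to a single bond. C8-C9 goes from triple to double as drawn, and both trifluoromethyl groups stay where they were. The formal charges on N3 and O4 are gone on the right, and the ester arm is untouched. The product holds a five-membered ring with one carbon-carbon double bond in it. Going round that ring from the nitrogen, the atoms are N3, C6, C8, C9 and O4, and then N3 again.

Two conventions apply from here on. Barriers are counted from the complex of the two partners; unless something else is named they are given in electronic energy, in the gas phase, at B3LYP-D3(BJ)/def2-SVP. By bond order is meant the Wiberg bond order in the IAO basis.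

Take the atoms that have to bond, C6 to C8 and O4 to C9. 1% into the stretch of the path in which the bonds change, the electronic energy at B3LYP-D3(BJ)/def2-SVP in the gas phase stands at 2.8 kcal/mol above the complex of the two partners; C6-C8 is 2.78 Å long (bond order 0.06), O4-C9 is 2.45 Å long (0.08).

Where does the transition state lie? The transition state comes at 42% of the stretch of the path in which the bonds change.

How far have the two new bonds come at that point? The two forming bonds have made 27% of their change in bond order at the transition state, on average: by that measure (under 40% early, over 60% late) it is early; where it lies on the way, in per cent of the stretch, is another measure.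

How high does the energy stand there? The calculation puts the climb at a 6.9 kcal/mol barrier in electronic energy above the complex of the two partners at B3LYP-D3(BJ)/def2-SVP in the gas phase. Beside it stands a 9.2 kcal/mol barrier in electronic energy above the complex of the two partners at ωB97M-V/def2-TZVP//B3LYP-D3(BJ)/def2-SVP in the gas phase.

The path runs in one stage.

Look again at C6-C8 and O4-C9, the two new bonds. 75% into the stretch of the path in which the bonds change, the electronic energy at B3LYP-D3(BJ)/def2-SVP in the gas phase stands at 10.4 kcal/mol below the complex of the two partners; C6-C8 is 1.76 Å long (bond order 0.80), O4-C9 is 1.74 Å long (0.74).

At 75% of that stretch the path is not yet at its end: the energy there lies 42.0 kcal/mol above the minimum at the product end of the path. The whole path has a reaction energy in electronic energy between the minima at the two ends of the path at B3LYP-D3(BJ)/def2-SVP in the gas phase that comes to -52.4 kcal/mol.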